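In `C[C:6](=O)[O:9]/[C:7](C)=[N:3]/C1CCCC1>>C[C:6](=O)[N:3](C1CCCC1)[C:7](C)=[O:9]`, the bond to make is N3-C6 and the bond to break is O9-C6. As drawn, from left to right, this step is a Mumm rearrangement.

On the left stands one molecule, an isoimide. Its acetyl group is held through O9, the oxygen that bridges C6 and C7. C6 is the carbonyl carbon of that acetyl group, and it carries a methyl group and an oxygen of its own, which has no label. C7 bears a methyl group and is double-bonded to N3. N3 carries a lone pair and a cyclopentyl ring, a ring of five carbons joined to the nitrogen through one of them. On the right stands one molecule as well, an imide. Here N3 is bonded to C6, to C7 and to the ring carbon, and each of the two carbonyl carbons is attached to that nitrogen. C7-O9 rises to a double bond. C7-N3 drops to a single bond. O9 is bound to C7 alone on the product side, as its carbonyl oxygen. None of the reacting atoms carries a hydrogen on either side, and neither molecule as drawn carries a formal charge.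

For both reaction energies the reactant side's energy is taken off the product side's: a difference between the reactant and the product, each at its lowest located minimum; geometries, harmonic frequencies and energies are all computed at B3LYP-D3(BJ)/def2-SVP in the gas phase; throughout this class one molecule becomes another. For this step the calculation gives a reaction energy of -16.4 kcal/mol in electronic energy and of -14.9 kcal/mol with zero-point energy: its correction is +1.5 kcal/mol. Every vibration keeps some energy even at absolute zero, its zero-point energy; as many molecules leave as entered, and what changes is how stiff the vibrations are. Over 14,077 computed steps of every class in which one molecule becomes another (up to 26 non-hydrogen atoms), 0.0 kcal/mol is the median correction, and from -0.9 kcal/mol to +1.8 kcal/mol lie four in five; where no class is known, nothing is added to the electronic reaction energy; keep a margin of 1.8 kcal/mol. +0.9 kcal/mol is the median correction of 147 counted steps of this one class; four in five of them lie from +0.4 kcal/mol to +1.1 kcal/mol; this step lies over that range. On a further step of the class the estimate of the reaction energy with zero-point energy is its electronic reaction energy plus 0.9 kcal/mol, give or take 0.5 kcal/mol, that range's farthest reach from its median; such a margin covers the correction alone and says nothing of how accurate either reaction energy is. On this step the coarser rule adds nothing: -16.4 kcal/mol against -14.9 kcal/mol computed, 1.5 kcal/mol apart, inside the coarser rule's margin of 1.8 kcal/mol. The class's rule on this step: -16.4 kcal/mol plus 0.9 kcal/mol gives -15.5 kcal/mol, 0.6 kcal/mol from the computed -14.9 kcal/mol, outside the class's margin of 0.5 kcal/mol; on this step the class's rule is the closer of the two.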